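Every group on the reacting atoms can be read off this drawing: `O=C1CC[N+:6](=[CH2:9])[N-:4]1.C[C:5]#[C:1]c1ccccc1Cl>>C[C:5]1=[C:1](c2ccccc2Cl)[N:4]2C(=O)CC[N:6]2[CH2:9]1`. The step drawn here, read from left to right, is a 1,3-dipolar cycloaddition of an azomethine imine to an alkyne.

In the azomethine imine, a five-membered ring holds a carbonyl group, two methylene groups and two neighbouring nitrogens. N4 carries the negative charge and is bonded to the carbonyl carbon. N6 carries the positive charge, is bonded to one of the ring methylene groups, and has a double bond out of the ring to C9, a methylene end with two hydrogens. The alkyne has different groups at its two ends: C5 carries a methyl group, and C1 carries a chlorophenyl ring, with the chlorine on the ring carbon next to the one bonded to C1.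

The product is a single neutral molecule with two five-membered rings fused along the bond between the two nitrogens. The new ring runs through C1, C5, C9, N6 and N4. Two bonds form: C9-C5 joins the methylene end to the methyl-bearing alkyne carbon, and N4-C1 joins the negatively charged nitrogen to the alkyne carbon that bears the chlorophenyl ring. C9-N6 drops to a single bond, and its double bond is gone. C5-C1, a triple bond in the alkyne, is a double bond in the product, and it lies inside the new ring. N4 is now bonded to the carbonyl carbon, C1 and N6, and neither N4 nor N6 has a formal charge.

The geometries come from B3LYP-D3(BJ)/def2-SVP and stay the same at both levels; reaction energies are differences between the separate, relaxed molecules of the two sides; the comparison is of electronic energies in the gas phase. For this step the calculation gives a reaction energy of -57.1 kcal/mol at B3LYP-D3(BJ)/def2-SVP and of -47.3 kcal/mol at B3LYP-D3(BJ)/def2-TZVP; the shift is +9.8 kcal/mol. Over 448 counted steps of this class, the median shift is +9.2 kcal/mol and eight of ten fall between +8.2 kcal/mol and +10.2 kcal/mol; this step is among those counted and lies inside that span. For a further step of this class, the reaction energy at B3LYP-D3(BJ)/def2-TZVP is estimated as the one at B3LYP-D3(BJ)/def2-SVP plus 9.2 kcal/mol, with a margin of 1.0 kcal/mol, that span's farthest reach from its median; the margin tells how well the one level can stand in for the other in this class, not how accurate either is. This step by the rule: -57.1 kcal/mol plus 9.2 kcal/mol comes to -47.9 kcal/mol; the calculation at B3LYP-D3(BJ)/def2-TZVP has -47.3 kcal/mol; the two values lie 0.6 kcal/mol apart, inside the margin; the rule aside, 9.8 kcal/mol separates the value at B3LYP-D3(BJ)/def2-SVP from the value at B3LYP-D3(BJ)/def2-TZVP.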